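`O=C[C:4]([CH:6]=[CH2:8])=[CH2:7].C1CC1[CH:1]=[O:9]`

As drawn, both reactions join a diene to the aldehyde `[O:9]=[CH:1]C1CC1`, whose carbonyl carbon C1 carries a cyclopropyl group and whose oxygen is O9. The diene chain runs C7, C4, C6, C8, and the new bonds C8-C1 and C7-O9 form, closing a six-membered ring. C1-O9, C4-C7 and C8-C6 each drop to a single bond, and C6-C4 rises to a double bond. The one change sits on C4: in `[CH2:8]=[CH:6][C:4](=[CH2:7])C=O` it bears a formyl group, in `[CH2:8]=[CH:6][C:4](=[CH2:7])C` a methyl group. C4 forms no new bond of its own, but it stands next to C7, which takes up O9.

Here the forecaster reasoned that the step should depend on how nucleophilic the diene is. The forecaster thought that the methyl group would make both termini somewhat more nucleophilic. It reasoned that the formyl group would pull density out of the diene and make it a poorer nucleophile. It expected some help from the formyl group for the oxygen attack at C7. The forecaster judged that the loss of nucleophilicity would outweigh this help. It expected the methyl member to have the lower barrier, and it guessed the size of the gap as well.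

The level is ωB97M-V/def2-TZVP//B3LYP-D3(BJ)/def2-SVP in the gas phase and the energies are given in electronic energy, unless something else is named; a barrier is counted from the separated molecules. The blind forecast that the methyl member would have the lower barrier does not hold: the barrier in electronic energy above the separated molecules at ωB97M-V/def2-TZVP//B3LYP-D3(BJ)/def2-SVP in the gas phase for the formyl member, 25.5 kcal/mol, is lower than that for the methyl member, 31.6 kcal/mol. On the size of the gap, the blind forecast of 2.5 kcal/mol for the gap by which the methyl member would lie below the other, both barriers taken in electronic energy above the separated molecules at ωB97M-V/def2-TZVP//B3LYP-D3(BJ)/def2-SVP in the gas phase, came out 8.6 kcal/mol too large. Set side by side, the barrier in electronic energy above the separated molecules at ωB97M-V/def2-TZVP//B3LYP-D3(BJ)/def2-SVP in the gas phase of the formyl member lies 6.1 kcal/mol below that of the methyl member.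

The transition states come next. Bond orders are Wiberg bond orders in the IAO basis, at B3LYP-D3(BJ)/def2-SVP. How far has C7-O9, the bond forming at the carbon beside C4, come in each member? The share of its change in bond order that C7-O9 has made at the transition state of the methyl member, 38%, is smaller than that at the transition state of the formyl member, 45%. And C8-C1, at the other end of the diene? The share of its change in bond order that C8-C1 has made at the transition state of the methyl member, 45%, is larger than that at the transition state of the formyl member, 39%. The two members are about the same in the mean share of their change in bond order that the two forming bonds have made and the synchronicity, all at the transition state, and the transition state is central in both members.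

With the ring closed and C4 doubly bonded to C6, the end of the step can be read. The reaction energy in electronic energy between the separate, relaxed molecules of the two sides at ωB97M-V/def2-TZVP//B3LYP-D3(BJ)/def2-SVP in the gas phase for the formyl member, -28.3 kcal/mol, is lower than that for the methyl member, -24.7 kcal/mol. One further comparison stays with the barriers. The barrier in electronic energy above the separated molecules at B3LYP-D3(BJ)/def2-SVP in the gas phase for the methyl member, 26.3 kcal/mol, is higher than that for the formyl member, 20.9 kcal/mol.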